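The groups on the reacting atoms can be read straight off the drawn reaction, `C[CH2:3][CH:4](N)[NH:6][C:9](=O)O>>[H]/[N:6]=[CH:4]/N.C[CH2:3][C:9](=O)O`. A class here gathers steps in which the same bonds change; in this step a carbon-carbon bond forms, a carbon-carbon bond breaks, a carbon-nitrogen bond breaks and a carbon-nitrogen single bond becomes a double bond; its fellow members are steps that start from one molecule, from two public data sets, recomputed here. The sorting looks at the changing bonds and at which of them share an atom, at nothing beyond in the molecule; the members hold up to 10 non-hydrogen atoms. The reactant `C[CH2:3][CH:4](N)[NH:6][C:9](=O)O` is one open-chain molecule with a carbamic acid group at its end. C4 stands in the middle of the chain and bears one hydrogen, an amino group, C3 and N6. C3 is a methylene carbon with a methyl group on it, so the chain on C4 is an ethyl group. N6 bears one hydrogen and links C4 to C9. C9 is the acid carbon, with a doubly bonded oxygen and a hydroxyl group. One molecule gives two in this step. Two bonds break, C4-C3 and N6-C9, and one new bond forms, C3-C9. C4-N6 rises to a double bond. At the saddle point, the reacting atoms C3, C4, N6 and C9 form a ring of four atoms. One product, `[H]/[N:6]=[CH:4]/N`, is formamidine, with its new double bond between C4 and N6. The other, `C[CH2:3][C:9](=O)O`, is propanoic acid, in which C9 now bears the ethyl group through C3. On geometries from B3LYP-D3(BJ)/def2-SVP throughout: electronic energies in the gas phase, with barriers from the minimum at the reactant end of the path. This step's barrier is 84.3 kcal/mol at B3LYP-D3(BJ)/def2-SVP and 88.6 kcal/mol at ωB97M-V/def2-TZVP: it moves by +4.3 kcal/mol. The class's own record, 162 steps computed alike: a median move of +2.0 kcal/mol, eight of ten from -2.4 kcal/mol to +4.5 kcal/mol: this step lies inside that span. Here the allowance outweighs the class's median move, +2.0 kcal/mol; the barrier at ωB97M-V/def2-TZVP of a next step computed alike is estimated by its barrier at B3LYP-D3(BJ)/def2-SVP with the class's median added, give or take 4.4 kcal/mol: of the steps counted, eight of ten or more bear that out. Left as it stands, this step's 84.3 kcal/mol at B3LYP-D3(BJ)/def2-SVP lies 4.3 kcal/mol from its barrier at ωB97M-V/def2-TZVP; the class's median added gives a sum of 86.3 kcal/mol, 2.3 kcal/mol away: within the allowance. The 162 steps counted include this step.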